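The forecaster thought at once of a dipolar cycloaddition: a three-atom unit made of a methylene carbon, a positively charged nitrogen and a negatively charged oxygen adds across a terminal triple bond. As drawn, partner A is `C=CC[N+:2](=[CH2:8])[O-:3]`, which bears N2, O3 and C8, and partner B is `[CH:7]#[C:4]CC`, which bears C4 and C7. The nitrogen N2 also carries an allyl group, and C4 carries an ethyl group, while C7 bears only hydrogen. In the product `C=CC[N:2]1[CH2:8][C:4](CC)=[CH:7][O:3]1` a five-membered ring has closed. C8-C4 forms, and O3-C7 forms in the same step. C8-N2 drops to a single bond, and C4-C7 drops from a triple to a double bond.

The forecaster reasoned that additions of this kind run in one go with some unevenness between the two new bonds. It reasoned that the carbon-carbon contact would normally be the further developed of the two, since oxygen was thought to be the harder end. The forecaster argued that the ethyl group on the inner carbon of the triple bond should push the carbon-carbon contact out somewhat, while the oxygen contact at the unsubstituted end should be freer. The two forming distances were therefore expected to lie close to each other, with the carbon-carbon distance expected to be slightly the shorter. For the barrier, the forecaster judged that a triple bond should react somewhat less readily than a double bond. It thought that the plain alkyl substituent would add to the climb, while the unsubstituted methylene end would keep the cost down. The forecaster assumed that the ring closure would release much energy, and it concluded from this and from the long forming contacts that the transition state would be early.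

Now the geometry of the saddle point, where the reacting atoms form a ring of five atoms. The optimised structure has C8-C4 measuring 2.19 Å at the transition state. On this carbon-carbon contact, the forecast of 2.15 Å for C8-C4 came out 0.04 Å too short, which counts as a hit. The other new contact appears as O3-C7 measuring 2.14 Å. The forecast of 2.25 Å for O3-C7 came out 0.11 Å too long, which counts as a hit.

The height of the climb comes next, and it needs a convention: unless something else is named, an energy here is an electronic energy at ωB97M-V/def2-TZVP on geometries from B3LYP-D3(BJ)/def2-SVP in the gas phase, and a barrier is counted from the separated molecules. On the geometry level itself the calculation finds a barrier in electronic energy above the separated molecules at B3LYP-D3(BJ)/def2-SVP in the gas phase that comes to 9.4 kcal/mol. The refined energy yields a barrier in electronic energy above the separated molecules at ωB97M-V/def2-TZVP//B3LYP-D3(BJ)/def2-SVP in the gas phase that comes to 14.2 kcal/mol. For this quantity, the blind forecast of 14.0 kcal/mol for the barrier in electronic energy above the separated molecules at ωB97M-V/def2-TZVP//B3LYP-D3(BJ)/def2-SVP in the gas phase came out 0.2 kcal/mol too low, which counts as a hit. The ring closure ends with a reaction energy in electronic energy between the separate, relaxed molecules of the two sides at ωB97M-V/def2-TZVP//B3LYP-D3(BJ)/def2-SVP in the gas phase that comes to -49.6 kcal/mol.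

How far have the bonds come at the saddle point? A definition is needed here: by bond order is meant the Wiberg bond order in the IAO basis, by charge the IAO charge, at B3LYP-D3(BJ)/def2-SVP. Among the forming bonds, C8-C4 stands at 34% of its change in bond order at the transition state, and O3-C7 stands at 28% of its change in bond order. On average the two forming bonds stand at 31% of their change in bond order. As to the position along the path, the blind forecast that the transition state would be early holds: the transition state is early.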